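The forecaster thought first of six atoms moving as one loop. I follow that thought. I look at the reactant, `CO[C:3](=[CH2:1])[O:8][CH2:7]/[CH:5]=[CH:6]/c1cc(F)cc(F)c1`. C1 is a terminal methylene carbon, doubly bonded to C3. C3 carries a methoxy group and O8. O8 is bonded to C7, C7 to C5, and C5 is doubly bonded to C6. C6 carries the difluorophenyl ring. Now the product, `CO[C:3]([CH2:1][C@H:6](c1cc(F)cc(F)c1)[CH:5]=[CH2:7])=[O:8]`. C1-C6 forms. O8-C7 breaks. C3-O8 rises to a double bond, and C7-C5 rises to a double bond. C1-C3 drops to a single bond, and C5-C6 drops to a single bond. I commit to that map. The six reacting atoms are C1, C3, O8, C7, C5 and C6.

Next, the forecaster's reasoning on the barrier. The forecaster reasoned that the methoxy group on C3 would feed lone-pair density into the vinyl fragment. It thought this would steady positive character on C3 as the carbon-oxygen bond stretches. The forecaster expected a barrier below that of an unsubstituted allyl vinyl ether for that reason. The forecaster argued that the aryl group on C6 could spread out radical or cationic character of the allyl fragment, and it thought the two fluorines would temper this.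

Then its geometry. The forecaster expected both substituents to push the saddle point toward a dissociative look. It expected the breaking bond to be clearly stretched and the forming bond to be still long. The forecaster assumed a release of energy, since an ester carbonyl would replace an enol ether double bond. It thought that this should pull the saddle point toward the reactant side. The forecaster judged that both bonds would be substantially engaged, so its guessed position was central.

Now I turn to the calculation. The reacting atoms form a ring of six atoms at the saddle point, in a chair shape, and the optimised structure has a single imaginary frequency of 412i cm-1. I start with the new carbon-carbon bond. The saddle point shows a C1-C6 distance of 2.50 Å at the transition state. The forecast of 2.35 Å for C1-C6 was 0.15 Å too short, which counts as a hit. For scale, the finished bond has a C1-C6 distance of 1.55 Å at the product end of the path.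

I move to the carbon-oxygen bond. It starts from an O8-C7 distance of 1.44 Å at the reactant end of the path. The computed saddle point has an O8-C7 distance of 1.90 Å at the transition state. On this length: the forecast of 2.05 Å for O8-C7 was 0.15 Å too long, which counts as a hit.

Lengths are settled. How high is the climb? A convention comes in here: energies are given in electronic energy at ωB97M-V/def2-TZVP//B3LYP-D3(BJ)/def2-SVP in the gas phase, unless something else is named, and a barrier is counted from the reactant at its lowest located minimum. Across the functionals, keeping the structures of the saddle point and of the minima on both sides as B3LYP-D3(BJ)/def2-SVP gave them, the barrier in electronic energy above the reactant at its lowest located minimum in the gas phase is 19.8 kcal/mol at B3LYP-D3(BJ)/def2-SVP, 23.1 kcal/mol at PBE0-D3(BJ)/def2-SVP, 21.5 kcal/mol at PBE0-D3(BJ)/def2-TZVP, 26.7 kcal/mol at ωB97X-D/def2-SVP and 25.0 kcal/mol at ωB97M-V/def2-TZVP. As for the height, the blind forecast of 23.0 kcal/mol for the barrier in electronic energy above the reactant at its lowest located minimum at ωB97M-V/def2-TZVP//B3LYP-D3(BJ)/def2-SVP in the gas phase was 2.0 kcal/mol too low, which counts as a hit. The other side of the hill has a reaction energy in electronic energy between the separate, relaxed molecules of the two sides at ωB97M-V/def2-TZVP//B3LYP-D3(BJ)/def2-SVP in the gas phase that comes to -32.1 kcal/mol.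

One question is left. How far along the path does the saddle point sit? I need bond orders for that, and the bond orders are of Wiberg's kind, in the IAO basis and the charges are IAO charges, at B3LYP-D3(BJ)/def2-SVP. In the calculation, C1-C6 has made 24% of its change in bond order at the transition state, and O8-C7 has made 51% of its change in bond order. Over both bonds, the two forming and breaking bonds have made 37% of their change in bond order on average. The blind forecast that the transition state would be central does not hold: the transition state is early.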